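Look at the reaction as drawn: `Fc1ccc([N:5]=[N+:9]=[N-:6])cc1.CS[C:4]#[CH:7]>>CS[c:4]1[n:6][n:9][n:5](-c2ccc(F)cc2)[cH:7]1`. What sits on the reacting atoms? On the azide, N5 carries the fluorophenyl ring, N9 is the central nitrogen with the formal plus charge, and N6 is the terminal nitrogen with the formal minus charge. On the alkyne, C4 carries the sulfur with its methyl group, and C7 carries a hydrogen. Which bonds must form? You can read off two: N5-C7 and N6-C4. So the nitrogen bearing the aromatic ring meets the carbon bearing hydrogen, and the terminal nitrogen meets the carbon bearing sulfur. The product holds a five-membered ring of C4, C7, N5, N9 and N6.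

As drawn, from left to right, this step is a 1,3-dipolar cycloaddition of an azide to an alkyne.

The saddle point and the minima on both sides were optimised at B3LYP-D3(BJ)/def2-SVP, and each other level you meet here is a single point on those geometries. Two questions are open for you. How high is the barrier at the level of the geometries? And how far does that number differ from level to level?

Unless something else is named, an energy here is an electronic energy at B3LYP-D3(BJ)/def2-SVP in the gas phase and a barrier is counted from the separated molecules. The calculation finds a barrier of 13.3 kcal/mol at B3LYP-D3(BJ)/def2-SVP in the gas phase, in electronic energy, above the separated molecules. For the ring product you have a reaction energy of -71.1 kcal/mol at B3LYP-D3(BJ)/def2-SVP in the gas phase, in electronic energy, between the separate, relaxed molecules of the two sides.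

What does the dispersion term do to the barrier? At B3LYP-D3(BJ)/def2-SVP, in electronic energy, the D3(BJ) dispersion term lowers the barrier, counted from the separated molecules, by 5.6 kcal/mol. And what if you keep the basis set and take that term away? Here you get a barrier of 18.9 kcal/mol at B3LYP/def2-SVP//B3LYP-D3(BJ)/def2-SVP in the gas phase, in electronic energy, above the separated molecules. The ring product comes with a reaction energy of -65.2 kcal/mol at B3LYP/def2-SVP//B3LYP-D3(BJ)/def2-SVP in the gas phase, in electronic energy, between the separate, relaxed molecules of the two sides.

What about M06-2X/def2-TZVP, with its new functional and new basis set? On those geometries you get a barrier of 21.4 kcal/mol at M06-2X/def2-TZVP//B3LYP-D3(BJ)/def2-SVP in the gas phase, in electronic energy, above the separated molecules. On the product side stands a reaction energy of -67.9 kcal/mol at M06-2X/def2-TZVP//B3LYP-D3(BJ)/def2-SVP in the gas phase, in electronic energy, between the separate, relaxed molecules of the two sides. From B3LYP-D3(BJ)/def2-SVP to M06-2X/def2-TZVP//B3LYP-D3(BJ)/def2-SVP the barrier, counted from the separated molecules, rises by 8.1 kcal/mol; both barriers are in electronic energy in the gas phase.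

What if you keep that basis set and change the functional? You now read a barrier of 18.7 kcal/mol at ωB97M-V/def2-TZVP//B3LYP-D3(BJ)/def2-SVP in the gas phase, in electronic energy, above the separated molecules. The ring product carries a reaction energy of -71.3 kcal/mol at ωB97M-V/def2-TZVP//B3LYP-D3(BJ)/def2-SVP in the gas phase, in electronic energy, between the separate, relaxed molecules of the two sides. From B3LYP-D3(BJ)/def2-SVP to ωB97M-V/def2-TZVP//B3LYP-D3(BJ)/def2-SVP the barrier, counted from the separated molecules, rises by 5.4 kcal/mol; both barriers are in electronic energy in the gas phase.

And what about ωB97X-D/6-311+G(d,p), with a basis set of another family? On the same geometries you find a barrier of 19.0 kcal/mol at ωB97X-D/6-311+G(d,p)//B3LYP-D3(BJ)/def2-SVP in the gas phase, in electronic energy, above the separated molecules. For the product you have a reaction energy of -72.4 kcal/mol at ωB97X-D/6-311+G(d,p)//B3LYP-D3(BJ)/def2-SVP in the gas phase, in electronic energy, between the separate, relaxed molecules of the two sides. From B3LYP-D3(BJ)/def2-SVP to ωB97X-D/6-311+G(d,p)//B3LYP-D3(BJ)/def2-SVP the barrier, counted from the separated molecules, rises by 5.7 kcal/mol; both barriers are in electronic energy in the gas phase.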